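I start with the drawing. Here is the step: `[CH2:6]=[CH:4]CN(c1c(ncc(Cl)[c:7]1)-c1[nH]nnn1)C(=O)c1ccc(C(C)(C)C)cc1>>c1(ccc(cc1)C(C)(C)C)C(N1c2c(-c3[nH]nnn3)ncc([c:7]2[CH2:6][CH:4]C1)Cl)=O`. C7 is the pyridine ring carbon that carries the unpaired electron. One neighbour of C7 bears the chlorine. The other neighbour bears the amide nitrogen. The next ring carbon along holds the tetrazole. The amide nitrogen also carries a benzoyl group with a tert-butyl substituent, and it carries the allyl group. In that allyl group, C4 is the inner alkene carbon, joined to the methylene on nitrogen. C6 is the terminal alkene carbon, and it bears only hydrogens.

Now the bonds. C6-C7 forms. C6-C4 drops to a single bond. In the product, the unpaired electron sits on C4. The drawing shows a six-membered ring closure by an aryl radical onto an allyl group.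

I take the geometry next. How far apart are C6 and C7 in the transition state, and how long is C6-C4 there? The computation returns C6-C7 of length 2.34 Å in the transition structure, with a C6-C4 distance of 1.35 Å at the saddle point. I set beside these C6-C4 measuring 1.33 Å at the reactant end. I also note a C6-C7 distance of 1.50 Å at the product end and C6-C4 measuring 1.49 Å at the product end of the path.

That settles the structures, and I move on to the energies. How high is the barrier, and where does the step finish? For the energies, the scale is gas-phase electronic energy, from the path's first minimum. The origin of both geometries and energies is OrbMol v2, which is a neural network potential. I find a barrier of 2.3 kcal/mol. The step comes out with a -42.4 kcal/mol reaction energy, between the two end minima. The path began from one initial conformer. The potential stands in for ωB97M-V with def2-TZVPD.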